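How high is the barrier for `C[C:6](c1ccccc1)=[N+:3]=[N-:4].FC(F)(F)[C:7]#[CH:2]>>C[C@:6]1(c2ccccc2)[N:3]=[N:4][C:7](C(F)(F)F)=[CH:2]1`, and what does its transition state look like?

Seeing only the structures, the forecaster reasoned that the diazo carbon C6 would be the nucleophilic end of the dipole. It reasoned that the terminal nitrogen N4 would be the electrophilic end. The step drawn here, read from left to right, is a 1,3-dipolar cycloaddition of a diazo compound to an alkyne. Partner A is `C[C:6](=[N+:3]=[N-:4])c1ccccc1`, which bears N3, N4 and C6, and partner B is `[CH:2]#[C:7]C(F)(F)F`, which bears C2 and C7.

Let us read the drawing together before going on. C6 carries a methyl group and a phenyl ring. C7 carries the trifluoromethyl group, and C2 keeps its hydrogen. In the product C6, N3, N4, C7 and C2 make a ring of five atoms. C6-C2 and N4-C7 are the two new bonds, C2-C7 drops from a triple to a double bond, and C6-N3 drops to a single bond.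

Now follow the forecast on partner B. The forecaster expected the trifluoromethyl group to polarise the alkyne and leave C2 as the electron-poor carbon. It reasoned that C6-C2 would be further advanced at the transition state than N4-C7, in one concerted but asynchronous step. The forecaster expected N4-C7 to stay noticeably longer than C6-C2.

The barrier was the next question. The forecaster reasoned that an aryl-substituted diazo compound should be a fairly reactive dipole. It expected the trifluoromethyl group to lower the acceptor orbital of the alkyne and give a good orbital match. It expected two costs as well: the new quaternary centre at C6 and the lost conjugation between the diazo unit and the phenyl ring. It inferred a figure for the barrier from the balance of these effects. It concluded that the transition state should be early, because both forming bonds should stay far from their final lengths and the two partners should be only moderately bent.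

Now let us turn to the calculation. Along the path the bonds change in one stage. The frontier orbitals are a good place to begin. The calculation places the HOMO of partner A at -5.4 eV at B3LYP-D3(BJ)/def2-SVP and the LUMO of partner B at -0.3 eV at B3LYP-D3(BJ)/def2-SVP. The gap from the HOMO of partner A to the LUMO of partner B at B3LYP-D3(BJ)/def2-SVP, 5.1 eV, is smaller than the gap from the HOMO of partner B to the LUMO of partner A at B3LYP-D3(BJ)/def2-SVP, 7.4 eV.

Before we talk about energies, you need the convention: energies are given in electronic energy at ωB97X-D/def2-TZVP//B3LYP-D3(BJ)/def2-SVP in the gas phase and a barrier is counted from the complex of the two partners, unless something else is named. Getting to the transition state takes 15.2 kcal/mol of electronic energy to distort partner A into its transition-state shape at B3LYP-D3(BJ)/def2-SVP in the gas phase. For the other molecule it takes 8.7 kcal/mol of electronic energy to distort partner B into its transition-state shape at B3LYP-D3(BJ)/def2-SVP in the gas phase. Set against these stands an electronic interaction energy of -16.8 kcal/mol between the two distorted partners at the transition state at B3LYP-D3(BJ)/def2-SVP in the gas phase. Two barriers are worth having side by side. The first is a 7.0 kcal/mol barrier above the separated molecules, in electronic energy at B3LYP-D3(BJ)/def2-SVP in the gas phase. The second, the one your question is about, is a 15.4 kcal/mol barrier above the complex of the two partners, in electronic energy at ωB97X-D/def2-TZVP//B3LYP-D3(BJ)/def2-SVP in the gas phase. The blind forecast of 14.0 kcal/mol for the barrier in electronic energy above the complex of the two partners at ωB97X-D/def2-TZVP//B3LYP-D3(BJ)/def2-SVP in the gas phase turned out 1.4 kcal/mol too low, which counts as a hit. The step as a whole carries a reaction energy that comes to -51.5 kcal/mol between the minima at the two ends of the path, in electronic energy at ωB97X-D/def2-TZVP//B3LYP-D3(BJ)/def2-SVP in the gas phase.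

Now take the geometry of the saddle point, one new bond at a time. The optimised structure has C6-C2 measuring 2.23 Å at the transition state. The forecast of 2.20 Å for C6-C2 turned out 0.03 Å too short, which counts as a hit. The other new bond comes out as N4-C7 measuring 2.31 Å. The forecast of 2.60 Å for N4-C7 turned out 0.29 Å too long. For comparison, the path ends with C6-C2 measuring 1.50 Å at the product end of the path and N4-C7 measuring 1.43 Å.

That leaves the look of the transition state, and for this we need one more convention: by bond order is meant the Wiberg bond order in the IAO basis, at B3LYP-D3(BJ)/def2-SVP. The new bonds carry a bond order of 0.29 for C6-C2 at the transition state and a bond order of 0.23 for N4-C7. The bond order of N4-C7 at the transition state, 0.23, is smaller than that of C6-C2, 0.29. Among the bonds that the partners brought along stand a bond order of 1.25 for C6-N3 at the transition state, a bond order of 2.56 for C2-C7 and a bond order of 2.30 for N3-N4. C6-C2 has covered 29% of the way to its product bond order, and N4-C7 has covered 21% of the way to its product bond order. On average the two forming bonds stand at 25% of their change in bond order, and the calculation adds a synchronicity of 0.85 at the transition state. The blind forecast that the transition state would be early holds: this is an early transition state.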